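`CC(=O)O/[CH:3]=[CH:2]/[CH:7]=[CH2:6].C1CC1[CH:4]=[S:1]`

The ring in which the bonds change has six atoms, S1, C4, C6, C7, C2 and C3, and they come from the two molecules drawn here: `CC(=O)O/[CH:3]=[CH:2]/[CH:7]=[CH2:6].C1CC1[CH:4]=[S:1]>>CC(=O)O[C@H:3]1[CH:2]=[CH:7][CH2:6][C@H:4](C2CC2)[S:1]1`. The step drawn here, read from left to right, is a hetero-Diels-Alder reaction of a diene with a thiocarbonyl compound. On one side stands a chain of four carbons, C3 to C6, with an acetoxy group on C3. On the other stands a carbon-sulfur double bond, C4-S1, with a cyclopropyl group on C4. Two bonds form: C6-C4 and C3-S1. C2-C3, C6-C7 and C4-S1 each drop to a single bond, and C7-C2 rises to a double bond. The transition state at hand is the exo one, with cyclopropyl as the reference group.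

How high is the climb to this saddle point? In which kind of energy is that height quoted, and from which starting point is it counted?

To put a number on it, one convention has to be clear: unless something else is named, an energy here is an electronic energy at ωB97M-V/def2-TZVP on geometries from B3LYP-D3(BJ)/def2-SVP in the gas phase and a barrier is counted from the separated molecules. On that footing the calculation arrives at a barrier of 10.5 kcal/mol above the separated molecules, in electronic energy at ωB97M-V/def2-TZVP//B3LYP-D3(BJ)/def2-SVP in the gas phase.

Now the other kinds of energy, one at a time. Zero-point energy comes in with a barrier of 12.2 kcal/mol above the separated molecules, in electronic energy with zero-point energy at ωB97M-V/def2-TZVP//B3LYP-D3(BJ)/def2-SVP in the gas phase. The next kind gives a barrier of 11.4 kcal/mol above the separated molecules, in enthalpy at ωB97M-V/def2-TZVP//B3LYP-D3(BJ)/def2-SVP in the gas phase. Moving on, the step stands at a barrier of 25.9 kcal/mol above the separated molecules, in free energy (harmonic, 1 atm) at ωB97M-V/def2-TZVP//B3LYP-D3(BJ)/def2-SVP in the gas phase. The low modes get their own treatment in a barrier of 26.5 kcal/mol above the separated molecules, in free energy (low modes after Grimme, 1 atm) at ωB97M-V/def2-TZVP//B3LYP-D3(BJ)/def2-SVP in the gas phase.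

For a dissolved molecule, the standard state of a free energy is the reference concentration that each species is taken to have, stated in moles per litre. On that reference the harmonic treatment stands at a barrier of 24.0 kcal/mol above the separated molecules, in free energy (harmonic, 1 M) at ωB97M-V/def2-TZVP//B3LYP-D3(BJ)/def2-SVP in the gas phase. Its counterpart is a barrier of 24.6 kcal/mol above the separated molecules, in free energy (low modes after Grimme, 1 M) at ωB97M-V/def2-TZVP//B3LYP-D3(BJ)/def2-SVP in the gas phase.

Next comes the starting point. Two partners offer two zeros: the separated molecules, and the complex that they form at the reactant end of the path. Every barrier so far has started from the separated molecules. Starting from the complex, the saddle point stands at a barrier of 11.9 kcal/mol above the complex of the two partners, in electronic energy at ωB97M-V/def2-TZVP//B3LYP-D3(BJ)/def2-SVP in the gas phase. The same saddle point carries a barrier of 14.8 kcal/mol above the complex of the two partners, in free energy (low modes after Grimme, 1 atm) at ωB97M-V/def2-TZVP//B3LYP-D3(BJ)/def2-SVP in the gas phase.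

The method behind the geometries has its own gap between these two zeros. Counted from the complex of the two partners the barrier in electronic energy at B3LYP-D3(BJ)/def2-SVP in the gas phase is 4.1 kcal/mol higher than counted from the separated molecules. One caution: in a basis of this size each partner borrows the other's basis functions once the two are close, which lowers the complex and the transition state by a few kcal/mol against the separated molecules (basis-set superposition).

The path ends at the product, `CC(=O)O[C@H:3]1[CH:2]=[CH:7][CH2:6][C@H:4](C2CC2)[S:1]1`, with the acetoxy group on C3 and the cyclopropyl group on C4. The step shows a reaction energy that comes to -25.6 kcal/mol between the minima at the two ends of the path, in electronic energy at B3LYP-D3(BJ)/def2-SVP in the gas phase. The step also shows a reaction energy that comes to -32.2 kcal/mol between the minima at the two ends of the path, in electronic energy at ωB97M-V/def2-TZVP//B3LYP-D3(BJ)/def2-SVP in the gas phase.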